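Start with what sits on the reacting atoms. Here is the step as drawn: `FC(F)[CH2:6][OH:1].C[C:4](C)=[N:7]c1ccccc1Cl>>FC(F)[CH:6]=[O:1].C[CH:4](C)[NH:7]c1ccccc1Cl`. You can see that C6 bears O1, H6, a second hydrogen and a difluoromethyl group, and that O1 bears H1. C4 bears two methyl groups and a double bond to N7. N7 bears a benzene ring with a chlorine beside the point of attachment.

As drawn, from left to right, this step is an uncatalysed transfer of two hydrogens from an alcohol to an imine.

What has to change? Two bonds form, H6-C4 and H1-N7, and two break, H6-C6 and O1-H1. C4-N7 drops to a single bond, and C6-O1 rises to a double bond.

How high should this climb be? The forecaster reasoned that both hydrogens must be in flight at once. The forecaster reasoned that the carbon-hydrogen bond being broken would be strong. It expected the difluoromethyl group to make the departure of H6 harder. It expected the aryl group to make N7 a weaker acceptor for H1. It expected the two methyl groups on C4 to hinder the approach of H6. All of this should push the barrier up.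

And the overall energy? The forecaster reasoned that turning the alcohol into the aldehyde would cost energy. It expected the two fluorines to make that aldehyde less stable still. It expected reducing the imine to release energy. It thought conjugation of the imine with the aryl ring would diminish that gain. It concluded that the reaction would be mildly uphill.

Now to the calculation. From here on, unless the sentence names something else, read every energy as electronic energy at ωB97M-V/def2-TZVP on geometries from B3LYP-D3(BJ)/def2-SVP in the gas phase and every barrier as measured from the separated molecules. How high is the saddle point, then? You get a barrier that comes to 29.3 kcal/mol above the separated molecules, in electronic energy at ωB97M-V/def2-TZVP//B3LYP-D3(BJ)/def2-SVP in the gas phase. The blind forecast of 43.0 kcal/mol for the barrier in electronic energy above the separated molecules at ωB97M-V/def2-TZVP//B3LYP-D3(BJ)/def2-SVP in the gas phase proved 13.7 kcal/mol too high.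

Is that the only barrier you could quote? Go from one kind of energy to the next. First comes a barrier that comes to 28.2 kcal/mol above the separated molecules, in electronic energy with zero-point energy at ωB97M-V/def2-TZVP//B3LYP-D3(BJ)/def2-SVP in the gas phase. Then there is a barrier that comes to 27.4 kcal/mol above the separated molecules, in enthalpy at ωB97M-V/def2-TZVP//B3LYP-D3(BJ)/def2-SVP in the gas phase.

The free energy of activation is the difference in free energy between the saddle point and the starting molecules, at a stated temperature and standard state. For that quantity you find a barrier that comes to 41.9 kcal/mol above the separated molecules, in free energy (harmonic, 1 atm) at ωB97M-V/def2-TZVP//B3LYP-D3(BJ)/def2-SVP in the gas phase. What about the low modes? Their other treatment brings a barrier that comes to 42.6 kcal/mol above the separated molecules, in free energy (low modes after Grimme, 1 atm) at ωB97M-V/def2-TZVP//B3LYP-D3(BJ)/def2-SVP in the gas phase. And the standard state? The other choice brings a barrier that comes to 40.0 kcal/mol above the separated molecules, in free energy (harmonic, 1 M) at ωB97M-V/def2-TZVP//B3LYP-D3(BJ)/def2-SVP in the gas phase. With both changes in place you have a barrier that comes to 40.7 kcal/mol above the separated molecules, in free energy (low modes after Grimme, 1 M) at ωB97M-V/def2-TZVP//B3LYP-D3(BJ)/def2-SVP in the gas phase.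

Now keep the geometries and change only the method. With the saddle point and the minima on both sides kept as optimised at B3LYP-D3(BJ)/def2-SVP, the barrier in electronic energy above the separated molecules in the gas phase comes to 16.4 kcal/mol at B3LYP-D3(BJ)/def2-SVP, 27.2 kcal/mol at B3LYP/6-31G(d), 16.1 kcal/mol at PBE0-D3(BJ)/def2-SVP, 26.5 kcal/mol at ωB97X-D/6-311+G(d,p) and 29.3 kcal/mol at ωB97M-V/def2-TZVP. How far does each method sit from the one that made the geometries? In electronic energy in the gas phase, the change from B3LYP-D3(BJ)/def2-SVP to B3LYP/6-31G(d)//B3LYP-D3(BJ)/def2-SVP raises the barrier, counted from the separated molecules, by 10.8 kcal/mol. Likewise, in electronic energy in the gas phase, the change from B3LYP-D3(BJ)/def2-SVP to ωB97X-D/6-311+G(d,p)//B3LYP-D3(BJ)/def2-SVP raises the barrier, counted from the separated molecules, by 10.1 kcal/mol. Last, in electronic energy in the gas phase, the change from B3LYP-D3(BJ)/def2-SVP to PBE0-D3(BJ)/def2-SVP//B3LYP-D3(BJ)/def2-SVP moves the barrier, counted from the separated molecules, by 0.3 kcal/mol: the two values count as about the same.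

Where does the step lead? The path has a reaction energy of 17.3 kcal/mol between the minima at the two ends of the path, in electronic energy at ωB97M-V/def2-TZVP//B3LYP-D3(BJ)/def2-SVP in the gas phase. It also has a reaction energy of 15.6 kcal/mol between the minima at the two ends of the path, in electronic energy at B3LYP-D3(BJ)/def2-SVP in the gas phase. The molecules show a reaction energy of 2.6 kcal/mol between the separate, relaxed molecules of the two sides, in electronic energy at ωB97M-V/def2-TZVP//B3LYP-D3(BJ)/def2-SVP in the gas phase. The blind forecast of 5.0 kcal/mol for the reaction energy in electronic energy between the separate, relaxed molecules of the two sides at ωB97M-V/def2-TZVP//B3LYP-D3(BJ)/def2-SVP in the gas phase proved 2.4 kcal/mol too high.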